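`C[C:7](O/[C:9](N)=[CH:4]/O)=[O:6]`

Which of C7-C9, C4-O6, C9-C4 and C7-O6 have to be made, and which have to give up a double bond, in `C[C:7](O/[C:9](N)=[CH:4]/O)=[O:6]>>C[C@:7]12O[C@@:9]1(N)[C@H:4](O)[O:6]2`?

The class of this step gathers steps that start from one molecule, drawn from a public data set and recomputed alike, in each of which, as here, a carbon-carbon bond forms, a carbon-oxygen bond forms, a carbon-carbon double bond becomes a single bond and a carbon-oxygen double bond becomes a single bond. The class takes in which changing bonds share an atom and leaves out all else in a structure; in size the members go up to 9 non-hydrogen atoms.

What is the starting molecule? It is a single open-chain ester. C7 is the carbonyl carbon of an acetyl group: it bears a methyl group, the double bond to O6 and the ester oxygen. That oxygen leads on to C9, which bears an amino group and a double bond to C4. C4 bears a hydrogen and a hydroxyl group.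

Which changes connect the atoms? C7-C9 forms, joining the carbonyl carbon to the carbon with the amino group. C4-O6 forms, joining the carbon with the hydroxyl group to the carbonyl oxygen. C9-C4 drops to a single bond, and C7-O6 drops to a single bond.

What is new in the product? It holds two rings that share the new C7-C9 bond: a three-membered ring of C7, C9 and the former ester oxygen, and a four-membered ring of C7, C9, C4 and O6. C7, C9 and C4 each now carry four single bonds, and O6 links C7 to C4.

The geometries come from B3LYP-D3(BJ)/def2-SVP; the barriers, electronic energies in the gas phase, count from the minimum at the reactant end of the path.

This step's barrier is 72.2 kcal/mol at B3LYP/def2-SVP and 71.4 kcal/mol at B3LYP-D3(BJ)/def2-SVP: it moves by -0.8 kcal/mol. Eight of ten of the 118 steps of its class computed alike show a move between -0.9 kcal/mol and +0.4 kcal/mol, with a median of -0.4 kcal/mol: this step lies inside that span. The class's median move is small, -0.4 kcal/mol, so it is the allowance that counts; for a next step computed alike expect the barrier at B3LYP-D3(BJ)/def2-SVP within 0.8 kcal/mol of its barrier at B3LYP/def2-SVP plus the class's median: in the class itself that held for eight of ten or more of the steps. With nothing added this step's barriers at B3LYP/def2-SVP and at B3LYP-D3(BJ)/def2-SVP lie 0.8 kcal/mol apart; the sum with the median, 71.8 kcal/mol, is 0.4 kcal/mol off, within the allowance. This step is one of the 118 steps counted.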